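`C/[N+:7]([O-:8])=[CH:4]/c1ccccc1F.C1[CH:9]=[CH:5]1`

Which bonds have to be made here? C4-C9 and O8-C5 are the two new ones, and you can read them off the reaction as drawn: `C/[N+:7]([O-:8])=[CH:4]/c1ccccc1F.C1[CH:9]=[CH:5]1>>C[N:7]1[O:8][C@@H:5]2C[C@@H:9]2[C@H:4]1c1ccccc1F`. As drawn, from left to right, this step is a 1,3-dipolar cycloaddition of a nitrone to an alkene.

Start with the nitrone. Its chain of three atoms runs C4, N7, O8. C4 bears one hydrogen and a phenyl ring with a fluorine on the ring carbon next to the point of attachment. N7 bears a methyl group and carries a positive formal charge. O8, held to N7 by a single bond, carries a negative one. C4-N7 is the double bond of this molecule.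

And the partner? It is cyclopropene, a three-membered ring of carbon atoms. C5 and C9 share the double bond C9-C5, and each bears one hydrogen. An unlabelled methylene carbon completes the ring. Neither C5 nor C9 carries a substituent.

What happens between the two molecules? C4 at one end of the nitrone's chain bonds to C9, and O8 at the other end bonds to C5. So C4-C9 forms and O8-C5 forms. C4-N7 drops to a single bond, and C9-C5 drops to a single bond. At the saddle point the reacting atoms form a ring of five atoms, and this transition state is endo.

What is new in the product? You now have a five-membered ring of N7, O8, C5, C9 and C4, fused at C9-C5 to the three-membered ring. The formal charges on N7 and O8 are gone. C4, C5 and C9 are now stereocentres, as drawn.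

The geometries come from B3LYP-D3(BJ)/def2-SVP; the barriers, electronic energies in the gas phase, count from the separated molecules. This step's barrier reads 13.6 kcal/mol at B3LYP/def2-SVP and 5.3 kcal/mol at B3LYP-D3(BJ)/def2-SVP, a move by -8.3 kcal/mol. The 299 steps of its class computed alike show -8.6 kcal/mol in the median for that change, eight of ten between -10.1 kcal/mol and -7.3 kcal/mol: this step lies inside that span. In eight of ten or more of these steps the class's median, added to the barrier at B3LYP/def2-SVP, gave the barrier at B3LYP-D3(BJ)/def2-SVP to within 1.5 kcal/mol: on a next step of the class computed alike allow for that much. For this step the sum is 5.0 kcal/mol and the barrier at B3LYP-D3(BJ)/def2-SVP 5.3 kcal/mol: 0.3 kcal/mol apart, within the allowance.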